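In `Cc1ccc([CH2:3][CH2:8][Se@@:7](C)=[O:9])cc1>>Cc1ccc([CH:3]=[CH2:8])cc1.C[Se:7][OH:9]` one bond has to be made and two have to be broken: H3-O9 forms, while H3-C3 and C8-Se7 break. The step drawn here, read from left to right, is a selenoxide syn elimination. On the left stands a single molecule: an aromatic ring with a methyl group on one side and a two-carbon chain on the opposite side. C3 is the chain carbon on the ring and C8 is the next one along. Se7 sits on C8 and carries a methyl group and O9. The hydrogen H3 moves from C3 over to O9, and Se7 leaves C8 with O9 still attached. C3-C8 rises to a double bond, and Se7-O9 drops to a single bond. The right side therefore holds two molecules, `C=Cc1ccc(C)cc1` and `C[Se]O`.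

How high is the climb for this step? And how far does that answer move when the kind of energy or the method changes? Some ground rules first: energies are given in electronic energy at ωB97M-V/def2-TZVP//B3LYP-D3(BJ)/def2-SVP in the gas phase, unless something else is named, and a barrier is counted from the reactant at its lowest located minimum.

The calculation assigns the step a barrier of 25.8 kcal/mol in electronic energy above the reactant at its lowest located minimum at ωB97M-V/def2-TZVP//B3LYP-D3(BJ)/def2-SVP in the gas phase. What happens to that number once the vibrations of the molecule are counted in? Zero-point energy is the vibrational energy a molecule keeps even at absolute zero. With it counted at both ends, the step has a barrier of 21.9 kcal/mol in electronic energy with zero-point energy above the reactant at its lowest located minimum at ωB97M-V/def2-TZVP//B3LYP-D3(BJ)/def2-SVP in the gas phase. Going on to enthalpy, the figure becomes a barrier of 21.9 kcal/mol in enthalpy above the reactant at its lowest located minimum at ωB97M-V/def2-TZVP//B3LYP-D3(BJ)/def2-SVP in the gas phase. Free energy is what I plan a reaction with, and here the step comes out with a barrier of 20.6 kcal/mol in free energy (harmonic, 1 atm) above the reactant at its lowest located minimum at ωB97M-V/def2-TZVP//B3LYP-D3(BJ)/def2-SVP in the gas phase. Handling the low modes differently gives a barrier of 21.4 kcal/mol in free energy (low modes after Grimme, 1 atm) above the reactant at its lowest located minimum at ωB97M-V/def2-TZVP//B3LYP-D3(BJ)/def2-SVP in the gas phase. What about the standard state? The harmonic treatment then shows a barrier of 20.6 kcal/mol in free energy (harmonic, 1 M) above the reactant at its lowest located minimum at ωB97M-V/def2-TZVP//B3LYP-D3(BJ)/def2-SVP in the gas phase. The low-mode treatment shows a barrier of 21.4 kcal/mol in free energy (low modes after Grimme, 1 M) above the reactant at its lowest located minimum at ωB97M-V/def2-TZVP//B3LYP-D3(BJ)/def2-SVP in the gas phase.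

The structures stay put now: what does a change of method alone do to the electronic barrier? With the saddle point and the minima on both sides kept as optimised at B3LYP-D3(BJ)/def2-SVP, the barrier in electronic energy above the reactant at its lowest located minimum in the gas phase comes to 19.6 kcal/mol at B3LYP-D3(BJ)/def2-SVP, 22.2 kcal/mol at PBE0-D3(BJ)/def2-TZVP, 26.5 kcal/mol at ωB97X-D/def2-TZVP and 25.8 kcal/mol at ωB97M-V/def2-TZVP. How far do two of these sit from the method that produced the geometries? First, set against B3LYP-D3(BJ)/def2-SVP, PBE0-D3(BJ)/def2-TZVP//B3LYP-D3(BJ)/def2-SVP raises the barrier, counted from the reactant at its lowest located minimum, by 2.6 kcal/mol, both in electronic energy in the gas phase. Then, set against B3LYP-D3(BJ)/def2-SVP, ωB97X-D/def2-TZVP//B3LYP-D3(BJ)/def2-SVP raises the barrier, counted from the reactant at its lowest located minimum, by 6.9 kcal/mol, both in electronic energy in the gas phase.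

Where does the step lead? The step shows a reaction energy in electronic energy between the minima at the two ends of the path at B3LYP-D3(BJ)/def2-SVP in the gas phase that comes to -8.7 kcal/mol. It also shows a reaction energy in electronic energy between the minima at the two ends of the path at ωB97M-V/def2-TZVP//B3LYP-D3(BJ)/def2-SVP in the gas phase that comes to -5.8 kcal/mol.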